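Which bonds have to be made and which broken, atom by atom, in `CC(=O)[CH:4]=[N+:7]=[N-:2].C/[CH:6]=[CH:3]/CO>>CC(=O)[C@@H:4]1[N:7]=[N:2][C@@H:3](CO)[C@@H:6]1C`?

As drawn, from left to right, this step is a 1,3-dipolar cycloaddition of a diazo compound to an alkene.

C4-C6 and N2-C3 are the two new bonds on the product side. No bond is lost outright as drawn. C4-N7 drops to a single bond, and C6-C3 drops to a single bond.

What are the two molecules on the left? One is a diazo compound. Its C4 carries one hydrogen and an acetyl group and is double-bonded to N7, which has a formal positive charge. N7 is double-bonded in turn to N2, which has a formal negative charge.

The other is an alkene with a chain of four carbons, drawn trans, whose double bond joins C6 to C3. C6 bears a methyl group and C3 a hydroxymethyl group, and each carries one hydrogen.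

What is the molecule on the right? It is a single neutral molecule in which C4, N7, N2, C3 and C6 make up one ring of five atoms. A double bond joins N7 to N2, and neither nitrogen has a formal charge.

What does the drawing specify at the ring carbons? C4, C3 and C6 are all stereocentres, each with a defined configuration.

Both levels are run on one set of geometries, from B3LYP-D3(BJ)/def2-SVP; by reaction energy is meant the difference between the separate, relaxed molecules of the two sides; all energies are electronic energies in the gas phase.

For this step the calculation gives a reaction energy of -18.7 kcal/mol at B3LYP/def2-SVP and of -26.6 kcal/mol at B3LYP-D3(BJ)/def2-SVP, a shift of -7.9 kcal/mol.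

Over 719 counted steps of this class, the shift has its median at -7.8 kcal/mol; -9.7 kcal/mol to -6.3 kcal/mol holds eight of ten; this step is among those counted and lies inside that span.

On a further step of the class, its reaction energy at B3LYP/def2-SVP less 7.8 kcal/mol stands for the one at B3LYP-D3(BJ)/def2-SVP, usually to within 1.9 kcal/mol, as far as that span reaches from the median; what the margin covers is the shift's spread among the counted steps, not the error of either level.

This step by the rule: -18.7 kcal/mol less 7.8 kcal/mol comes to -26.5 kcal/mol; at B3LYP-D3(BJ)/def2-SVP the calculation gives -26.6 kcal/mol; the difference, 0.1 kcal/mol, is inside the margin.

How often such an estimate holds was counted on some computed cases of the class; for further cases it may hold less often.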